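Across `CO/[CH:7]=[CH:4]/[CH:8]=[CH2:5].O=[N+]([O-])[C:2]1=[CH:1]CCC1>>CO[C@@H:7]1[CH:4]=[CH:8][CH2:5][C@@H:1]2CCC[C@:2]12[N+](=O)[O-]`, the bonds to be made are C5-C1 and C7-C2. No bond is drawn as breaking outright. Instead, C1-C2 drops to a single bond, C4-C7 drops to a single bond, C5-C8 drops to a single bond, and C8-C4 rises to a double bond. C7 carries the methoxy group, C2 carries the nitro group, and C5 is the methylene end of the diene. The new ring holds C7, C4, C8, C5, C1 and C2, six atoms as drawn in the product, and it is fused to the five-membered ring that C1 and C2 bring along. How high is the saddle point on the way to that product? How much does the answer depend on the kind of energy in which it is told? And where does the step end?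

As drawn, from left to right, this step is a Diels-Alder reaction. The ring that holds the reacting double bond sits under the diene's two inner atoms, and the group on that ring's reacting carbon points away from them.

A height needs a convention, and here the level is ωB97M-V/def2-TZVP//B3LYP-D3(BJ)/def2-SVP in the gas phase, energies are told in electronic energy and a barrier is measured from the separated molecules, save where something else is named. The calculation finds a barrier of 12.9 kcal/mol at ωB97M-V/def2-TZVP//B3LYP-D3(BJ)/def2-SVP in the gas phase, in electronic energy, above the separated molecules for this step. That bare electronic energy is the first rung of the ladder. Next comes a barrier of 14.6 kcal/mol at ωB97M-V/def2-TZVP//B3LYP-D3(BJ)/def2-SVP in the gas phase, in electronic energy with zero-point energy, above the separated molecules. The same correction can also be told as a shift: going from electronic energy to electronic energy with zero-point energy at B3LYP-D3(BJ)/def2-SVP in the gas phase raises the barrier, counted from the separated molecules, by 1.7 kcal/mol.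

The enthalpy of activation is the difference in enthalpy between the saddle point and the separated molecules, the heat that must be supplied at constant pressure to reach that point. For this step the computed value is a barrier of 13.9 kcal/mol at ωB97M-V/def2-TZVP//B3LYP-D3(BJ)/def2-SVP in the gas phase, in enthalpy, above the separated molecules. As a shift, going from electronic energy to enthalpy at B3LYP-D3(BJ)/def2-SVP in the gas phase moves the barrier, counted from the separated molecules, by 1.0 kcal/mol: the two values count as about the same.

The next rung is free energy, which the calculation offers in two treatments of the vibrations and at two standard states. The harmonic treatment comes first, with a barrier of 28.4 kcal/mol at ωB97M-V/def2-TZVP//B3LYP-D3(BJ)/def2-SVP in the gas phase, in free energy (harmonic, 1 atm), above the separated molecules. Told as a shift, going from electronic energy to free energy (harmonic, 1 atm) at B3LYP-D3(BJ)/def2-SVP in the gas phase raises the barrier, counted from the separated molecules, by 15.5 kcal/mol. Treating the low modes after Grimme brings a barrier of 28.9 kcal/mol at ωB97M-V/def2-TZVP//B3LYP-D3(BJ)/def2-SVP in the gas phase, in free energy (low modes after Grimme, 1 atm), above the separated molecules. The standard state is the last thing that varies here. Changing it brings a barrier of 26.5 kcal/mol at ωB97M-V/def2-TZVP//B3LYP-D3(BJ)/def2-SVP in the gas phase, in free energy (harmonic, 1 M), above the separated molecules, and with the low modes after Grimme, a barrier of 27.0 kcal/mol at ωB97M-V/def2-TZVP//B3LYP-D3(BJ)/def2-SVP in the gas phase, in free energy (low modes after Grimme, 1 M), above the separated molecules.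

What remains is the end of the path. The step has a -36.8 kcal/mol reaction energy at ωB97M-V/def2-TZVP//B3LYP-D3(BJ)/def2-SVP in the gas phase, in electronic energy, between the minima at the two ends of the path. The geometry level gives a -31.4 kcal/mol reaction energy at B3LYP-D3(BJ)/def2-SVP in the gas phase, in electronic energy, between the minima at the two ends of the path.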